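The structures of `C[N:2]=[N+:3]=[N-:9].c1cncc(C[C:6]#[CH:5])c1>>C[n:2]1[n:3][n:9][cH:5][c:6]1Cc1cccnc1` show a methyl group on N2, at one end of a chain of three nitrogen atoms, with N3 in the middle and N9 at the other end. N3 carries the formal positive charge and N9 the formal negative charge. Across the triple bond, C5 bears a hydrogen atom, and C6 bears a methylene group that links it to a pyridine ring. N2 must bond to C6 and N9 to C5, so two bonds form and a ring of five atoms closes. The methyl group and the methylene group end up on neighbouring ring atoms.

As drawn, from left to right, this step is a 1,3-dipolar cycloaddition of an azide to an alkyne.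

The forecaster reasoned that the methylene carbon cut the pyridine ring off from the triple bond. The forecaster judged the azide to be unactivated. It reasoned that neither partner carried a strong electronic bias, and that the frontier orbital gap was large. The barrier should therefore reflect that large gap. The forecaster expected the neighbouring methyl and methylene groups to add to it. The forecaster reasoned that two new sigma bonds and an aromatic triazole ring would make the step strongly exothermic.

For the energies, here the level is ωB97M-V/def2-TZVP//B3LYP-D3(BJ)/def2-SVP in the gas phase, energies are told in electronic energy and a barrier is measured from the separated molecules, save where something else is named. The calculation arrives at a barrier that comes to 18.1 kcal/mol in electronic energy above the separated molecules at ωB97M-V/def2-TZVP//B3LYP-D3(BJ)/def2-SVP in the gas phase. Concerning that height, the blind forecast of 26.0 kcal/mol for the barrier in electronic energy above the separated molecules at ωB97M-V/def2-TZVP//B3LYP-D3(BJ)/def2-SVP in the gas phase came out 7.9 kcal/mol too high.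

The same geometries can be carried to other levels. Keeping the structures of the saddle point and of the minima on both sides as B3LYP-D3(BJ)/def2-SVP gave them, the barrier in electronic energy above the separated molecules in the gas phase is 12.0 kcal/mol at B3LYP-D3(BJ)/def2-SVP, 18.4 kcal/mol at B3LYP/6-31G(d), 16.1 kcal/mol at B3LYP-D3(BJ)/def2-TZVP, 17.6 kcal/mol at ωB97X-D/6-311+G(d,p) and 18.1 kcal/mol at ωB97M-V/def2-TZVP. Each shift can then be read against the level that supplied the geometries. In the first comparison, in electronic energy in the gas phase, the change from B3LYP-D3(BJ)/def2-SVP to B3LYP/6-31G(d)//B3LYP-D3(BJ)/def2-SVP raises the barrier, counted from the separated molecules, by 6.4 kcal/mol. In the second, in electronic energy in the gas phase, the change from B3LYP-D3(BJ)/def2-SVP to B3LYP-D3(BJ)/def2-TZVP//B3LYP-D3(BJ)/def2-SVP raises the barrier, counted from the separated molecules, by 4.1 kcal/mol. In the third, in electronic energy in the gas phase, the change from B3LYP-D3(BJ)/def2-SVP to ωB97X-D/6-311+G(d,p)//B3LYP-D3(BJ)/def2-SVP raises the barrier, counted from the separated molecules, by 5.6 kcal/mol.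

What remains is where the step leads: the triazole `C[n:2]1[n:3][n:9][cH:5][c:6]1Cc1cccnc1`, which carries the methyl group on N2 and the methylene group on C6. The step has a -76.6 kcal/mol reaction energy in electronic energy between the separate, relaxed molecules of the two sides at ωB97M-V/def2-TZVP//B3LYP-D3(BJ)/def2-SVP in the gas phase. The blind forecast of -60.0 kcal/mol for the reaction energy in electronic energy between the separate, relaxed molecules of the two sides at ωB97M-V/def2-TZVP//B3LYP-D3(BJ)/def2-SVP in the gas phase came out 16.6 kcal/mol too high. The path has a -71.0 kcal/mol reaction energy in electronic energy between the minima at the two ends of the path at ωB97M-V/def2-TZVP//B3LYP-D3(BJ)/def2-SVP in the gas phase. The path also shows a -69.6 kcal/mol reaction energy in electronic energy between the minima at the two ends of the path at B3LYP-D3(BJ)/def2-SVP in the gas phase.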